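`Br[C:1]([CH:7]=[CH2:6])=[CH2:4].O=C[C:9](F)=[CH2:2]`

The bonds I have to make are C6-C2 and C4-C9, and this is the reaction that makes them: `Br[C:1]([CH:7]=[CH2:6])=[CH2:4].O=C[C:9](F)=[CH2:2]>>O=C[C@@:9]1(F)[CH2:4][C:1](Br)=[CH:7][CH2:6][CH2:2]1`. I read the left side now. In the molecule with bromine, C1 carries the bromine, is double-bonded to C4 and joined by a single bond to C7. C7 is double-bonded to C6. In the other molecule, C9 carries the fluorine and the formyl group and is double-bonded to C2.

Now the right side. C6 is bonded to C2, and C4 is bonded to C9. So C4, C1, C7, C6, C2 and C9 make a six-membered ring. C1-C4 drops to a single bond. C6-C7 drops to a single bond. C2-C9 drops to a single bond. C7-C1 rises to a double bond, and the bromine stays on C1. C9 ends up carrying the formyl group, the fluorine, C2 and C4.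

As drawn, from left to right, this step is a Diels-Alder reaction.

I take the saddle point of this step. Its reacting atoms form a ring of six atoms. It is endo, with the formyl group as the reference group, and s-cis.

I need its height, and that raises questions. What number do I call the barrier? Which energy does it count, and from what starting point? What happens to that number when the geometries stay and the level changes? Where does the step end?

I pin down the convention before any number. What follows is electronic energy at ωB97M-V/def2-TZVP on geometries from B3LYP-D3(BJ)/def2-SVP in the gas phase, with each barrier counted from the separated molecules, wherever nothing else is named. This saddle point carries a 17.9 kcal/mol barrier at ωB97M-V/def2-TZVP//B3LYP-D3(BJ)/def2-SVP in the gas phase, in electronic energy, above the separated molecules.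

I keep the structures and change the level. Keeping the structures of the saddle point and of the minima on both sides as B3LYP-D3(BJ)/def2-SVP gave them, the barrier in electronic energy above the separated molecules in the gas phase is 10.2 kcal/mol at B3LYP-D3(BJ)/def2-SVP, 13.8 kcal/mol at B3LYP-D3(BJ)/def2-TZVP, 11.2 kcal/mol at PBE0-D3(BJ)/def2-TZVP, 18.0 kcal/mol at ωB97X-D/def2-TZVP and 17.9 kcal/mol at ωB97M-V/def2-TZVP.

Now I set each against the level that made the geometries. Taking them one at a time, in electronic energy in the gas phase, the change from B3LYP-D3(BJ)/def2-SVP to B3LYP-D3(BJ)/def2-TZVP//B3LYP-D3(BJ)/def2-SVP raises the barrier, counted from the separated molecules, by 3.6 kcal/mol. Next, in electronic energy in the gas phase, the change from B3LYP-D3(BJ)/def2-SVP to PBE0-D3(BJ)/def2-TZVP//B3LYP-D3(BJ)/def2-SVP moves the barrier, counted from the separated molecules, by 1.0 kcal/mol: the two values count as about the same. Then, in electronic energy in the gas phase, the change from B3LYP-D3(BJ)/def2-SVP to ωB97X-D/def2-TZVP//B3LYP-D3(BJ)/def2-SVP raises the barrier, counted from the separated molecules, by 7.8 kcal/mol.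

That covers the barrier. I turn to where the step leads. The product is `O=C[C@]1(F)CCC=C(Br)C1`. The calculation finds a -39.9 kcal/mol reaction energy at B3LYP-D3(BJ)/def2-SVP in the gas phase, in electronic energy, between the minima at the two ends of the path. The step shows a -42.7 kcal/mol reaction energy at ωB97M-V/def2-TZVP//B3LYP-D3(BJ)/def2-SVP in the gas phase, in electronic energy, between the minima at the two ends of the path.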